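Two bonds have to be made in `[CH:6]#[N+:8][NH-:7].O=[N+]([O-])[C:5]1=[CH:3]CCCC1>>O=[N+]([O-])[C@:5]12CCCC[C@H:3]1[CH:6]=[N:8][NH:7]2`: C6-C3 and N7-C5. No bond is drawn as broken; C3-C5 drops to a single bond, C6-N8 drops from a triple to a double bond, and the two new bonds close a ring of five atoms: C3, C5, N7, N8 and C6. The small partner `C#[N+][NH-]` stays the same in the second reaction, `[CH:6]#[N+:8][NH-:7].CC(=O)OC[C:5]1=[CH:3]CCCC1>>CC(=O)OC[C@:5]12CCCC[C@H:3]1[CH:6]=[N:8][NH:7]2`, and the change lies in the six-membered ring partner. The nitro member, `O=[N+]([O-])[C:5]1=[CH:3]CCCC1`, has a nitro group on C5. The acetoxymethyl member, `CC(=O)OC[C:5]1=[CH:3]CCCC1`, has a methylene carbon on C5, carrying the ester oxygen. That group is the one change, and it stands directly on an atom that takes a new bond, N7-C5.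

A chemist choosing between these two partners has some plain questions. What does swapping the group on C5 do to the barrier? What happens to the charge on the reacting carbons? How evenly do the two new bonds come on? Where does each reaction end?

The level is ωB97M-V/def2-TZVP//B3LYP-D3(BJ)/def2-SVP in the gas phase, the energies are given in electronic energy and a barrier is counted from the separated molecules, unless something else is named. In the calculation, from the acetoxymethyl member to the nitro member the barrier in electronic energy above the separated molecules at ωB97M-V/def2-TZVP//B3LYP-D3(BJ)/def2-SVP in the gas phase goes down by 3.0 kcal/mol, from 9.1 kcal/mol to 6.1 kcal/mol. Beside it stands a second pair of barriers: the barrier in electronic energy above the separated molecules at B3LYP-D3(BJ)/def2-SVP in the gas phase for the nitro member, 2.2 kcal/mol, is lower than that for the acetoxymethyl member, 4.0 kcal/mol.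

Now to the two transition states. By bond order is meant the Wiberg bond order in the IAO basis, by charge the IAO charge, at B3LYP-D3(BJ)/def2-SVP. As for the position on the path, the transition state is early in both members. Set side by side, the two members are about the same in the mean share of their change in bond order that the two forming bonds have made and the charge on N7, all at the transition state.

Start at C5, the carbon that carries the changed group. At that atom, the charge on C5 at the transition state of the nitro member, 0.03 e, is more positive than that at the transition state of the acetoxymethyl member, 0.00 e. C3 is the ring carbon that takes the bond to C6, and here the charge on C3 at the transition state of the acetoxymethyl member, -0.17 e, is more negative than that at the transition state of the nitro member, -0.13 e. C6 is the carbon of the small partner, and the charge on C6 at the transition state of the acetoxymethyl member, -0.16 e, is more negative than that at the transition state of the nitro member, -0.10 e.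

How evenly do C6-C3 and N7-C5 change in each member? On that measure, the synchronicity at the transition state of the nitro member, 0.70, is smaller than that at the transition state of the acetoxymethyl member, 0.90.

Where does each reaction end, once the ring has closed? With the ring closed, the reaction energy in electronic energy between the separate, relaxed molecules of the two sides at ωB97M-V/def2-TZVP//B3LYP-D3(BJ)/def2-SVP in the gas phase for the acetoxymethyl member, -68.2 kcal/mol, is higher than that for the nitro member, -71.5 kcal/mol.

Which charge at the transition state goes with the barrier in this pair?

In this pair the lower barrier in electronic energy above the separated molecules at ωB97M-V/def2-TZVP//B3LYP-D3(BJ)/def2-SVP in the gas phase goes with the less negative charge on C6 at the transition state.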